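`C/[N:5]=[N+:1](\C)[N-:4]C(=O)C(F)(F)F.C1CC1[CH:7]=[CH2:8]>>C[N:5]1[N:1](C)[N:4](C(=O)C(F)(F)F)[C@H:7](C2CC2)[CH2:8]1`

`C/[N:5]=[N+:1](\C)[N-:4]C(=O)C(F)(F)F.COC[CH:7]=[CH2:8]>>COC[C@H:7]1[N:4](C(=O)C(F)(F)F)[N:1](C)[N:5](C)[CH2:8]1`

As drawn, from left to right, either reaction is a 1,3-dipolar cycloaddition of an azimine to an alkene.

The single change between the two structures is the group on C7 of the alkene. The cyclopropyl member has a ring of three carbons there, joined through one ring carbon, and its alkene is vinylcyclopropane. The methoxymethyl member has a methylene carbon there, carrying an ether oxygen with a methyl group, and its alkene is allyl methyl ether. The dipole is the same azimine in both: a chain of three nitrogens, N5, N1 and N4, with N5-N1 drawn as a double bond, a formal positive charge on N1 and a formal negative charge on N4. N5 and N1 each carry one methyl group, and N4 carries a trifluoroacetyl group. In both alkenes, C8 is a terminal methylene and C7 bears one hydrogen.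

Two bonds form, N5-C8 and N4-C7, and no bond is drawn as breaking. N5-N1 drops to a single bond, and C8-C7 drops to a single bond. The changed group sits directly on a reacting atom: C7 takes up the new bond to N4, and the group's own atoms stay outside the ring that closes. Each product is a saturated five-membered ring of N5, N1, N4, C7 and C8, with no formal charges. The methyl groups stay on N5 and N1, the trifluoroacetyl group stays on N4, and C7, a stereocentre as drawn, bears the cyclopropyl group in one product and the methoxymethyl group in the other.

Either member's barrier starts from the separated molecules; each structure is optimised at B3LYP-D3(BJ)/def2-SVP, and the harmonic frequencies are computed on it at the same level; the numbers compared are barriers at B3LYP-D3(BJ)/def2-SVP in the gas phase; a gap is called only where it is larger than 1.0 kcal/mol; a free energy here means 298.15 K and an ideal gas at 1 atm for every molecule; at the saddle point the two molecules move as one: of two molecules' translation and rotation only one molecule's is left, and the free energy counts that loss where the electronic energy does not. In electronic energy the calculation gives 4.0 kcal/mol for the cyclopropyl member and 2.7 kcal/mol for the methoxymethyl member; the methoxymethyl member's is the lower by 1.3 kcal/mol. The barriers in free energy are 19.2 kcal/mol for the cyclopropyl member and 19.0 kcal/mol for the methoxymethyl member: the two lie 0.2 kcal/mol apart, too close to call. The change from electronic energy to free energy moves the cyclopropyl member's barrier by +15.2 kcal/mol and the methoxymethyl member's by +16.3 kcal/mol; the methoxymethyl member's barrier less the cyclopropyl member's makes a gap of -1.3 kcal/mol before the change and of -0.2 kcal/mol after, a move of 1.1 kcal/mol. Over 192 counted pairs, made of 165 reactions of this class, a single barrier moves by a median of 15.6 kcal/mol, the gap of a pair by a median of 0.5 kcal/mol, signs left aside; eight of ten gaps stay within 0.9 kcal/mol; counted over the 120 pairs whose gap is called in electronic energy: the same order in free energy in 101, the other order in none, too close to call in 19; the count takes in this pair too. Turning to a further pair of the class, carry the gap over from electronic energy to free energy unchanged and allow 0.9 kcal/mol, which covers eight cases of ten; the barriers themselves move at least twice as far: 15.6 kcal/mol in the median against 0.5 kcal/mol; none of these numbers says how accurate the harmonic treatment is. With 1.1 kcal/mol, the move of this pair's gap lies beyond the allowance of 0.9 kcal/mol; and the order that is called in electronic energy cannot be called in free energy.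

How often such an estimate holds was counted on some computed cases of the class; for further cases it may hold less often.

On the same geometries the more reliable ωB97M-V/def2-TZVP gives electronic barriers of 11.1 kcal/mol for the cyclopropyl member and 10.4 kcal/mol for the methoxymethyl member.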